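`CC[N+:3](=[CH2:4])[O-:9].FC(F)(F)[CH:2]=[CH2:5]`

Two bonds have to be made, C4-C5 and O9-C2, and the reaction as drawn reads `CC[N+:3](=[CH2:4])[O-:9].FC(F)(F)[CH:2]=[CH2:5]>>CC[N:3]1[CH2:4][CH2:5][C@@H:2](C(F)(F)F)[O:9]1`. The step drawn here, read from left to right, is a 1,3-dipolar cycloaddition of a nitrone to an alkene. Nothing has to be broken outright: each pair of atoms bonded on the left is still bonded on the right. In the nitrone `[CH2:4]=[N+:3]([O-:9])CC`, N3 carries the ethyl group and the formal positive charge, O9 carries the formal negative charge, and C4 is a methylene end joined to N3 by a double bond. In the alkene `[CH2:5]=[CH:2]C(F)(F)F`, C5 is the methylene end and C2 bears the trifluoromethyl group, with a double bond between them. The new bonds link the two methylene ends, C4 to C5, and the oxygen of the nitrone to the substituted carbon C2. Throughout, bond orders are Wiberg bond orders in the IAO basis. In the drawing, C4-N3 drops to a single bond and C5-C2 drops to a single bond, while N3-O9 is drawn single on both sides. The product `CC[N:3]1[CH2:4][CH2:5][C@@H:2](C(F)(F)F)[O:9]1` carries no formal charges and holds a five-membered ring running through N3, C4, C5, C2 and O9.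

The calculation locates an exo transition state, in which the reacting atoms form a ring of five atoms. The drawing leaves open how high the barrier stands and where along the path the transition state lies. The atoms to watch are C4 and C5 on one side and O9 and C2 on the other. Unless the sentence names something else, read every energy as electronic energy at B3LYP-D3(BJ)/def2-SVP in the gas phase and every barrier as measured from the complex of the two partners. In the calculation, 1% of the way along the stretch of the path in which the bonds change, the electronic energy at B3LYP-D3(BJ)/def2-SVP in the gas phase lies 2.3 kcal/mol above the complex of the two partners; C4-C5 measures 2.73 Å (bond order 0.08), O9-C2 measures 2.50 Å (0.07).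

Where on this stretch does the transition state lie? The transition state lies at 45% of the stretch of the path in which the bonds change. How high does it stand? The climb comes out as a barrier of 9.1 kcal/mol above the complex of the two partners, in electronic energy at B3LYP-D3(BJ)/def2-SVP in the gas phase. Beside it stands a barrier of 12.2 kcal/mol above the complex of the two partners, in electronic energy at ωB97M-V/def2-TZVP//B3LYP-D3(BJ)/def2-SVP in the gas phase. Is this transition state early or late? At the transition state the two forming bonds stand, on average, at 36% of their change in bond order; under 40% counts as early and over 60% as late, so it is early; the per cent of the stretch measures something else, the place on the way. The path has a single stage.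

The bonds to read beyond the transition state are again C4-C5 and O9-C2. In the computed path, 75% of the way along the stretch of the path in which the bonds change, the electronic energy at B3LYP-D3(BJ)/def2-SVP in the gas phase lies 3.0 kcal/mol below the complex of the two partners; C4-C5 measures 1.72 Å (bond order 0.84), O9-C2 measures 1.91 Å (0.64). The path goes on beyond the point at 75% of that stretch: the energy there is still 24.6 kcal/mol above the minimum at the product end of the path. The step carries a -27.6 kcal/mol reaction energy between the minima at the two ends of the path, in electronic energy at B3LYP-D3(BJ)/def2-SVP in the gas phase.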